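Both reactions start from the same six-membered ring, `[cH:5]1[cH:11][n:7][n:8][cH:2][n:6]1`, which holds three nitrogen atoms, and in both an alkene adds across C2 and C11, two carbons that stand opposite each other in that ring. With the tert-butyl member the reaction as drawn is `[cH:5]1[cH:11][n:7][n:8][cH:2][n:6]1.CC(C)(C)[CH:3]=[CH2:10]>>CC(C)(C)[C@H:3]1[C@@H:2]2[N:8]=[N:7][C@@H:11]([CH:5]=[N:6]2)[CH2:10]1`. With the hydrogen member it is `[cH:5]1[cH:11][n:7][n:8][cH:2][n:6]1.[CH2:10]=[CH2:3]>>[CH:5]1=[N:6][C@@H:2]2[N:8]=[N:7][C@H:11]1[CH2:10][CH2:3]2`. Two bonds form in each reaction, C11-C10 and C2-C3, and a two-carbon bridge now spans the old ring. C10-C3 drops to a single bond, while N7-N8 and C5-N6 rise to double bonds in the product as drawn.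

The one change is the group on C3: a tert-butyl group in one member, a hydrogen atom in the other. C3 is itself a reacting atom, the carbon that gains a bond to C2. C10, the methylene end of the alkene, carries the same two hydrogens in both members. Three questions are open. How high is the barrier in each member? At the transition state, does the bond at the substituted carbon keep pace with the bond at the methylene end, or does one of them run ahead? And where does each reaction end?

For the energies, unless something else is named, an energy here is an electronic energy at ωB97M-V/def2-TZVP on geometries from B3LYP-D3(BJ)/def2-SVP in the gas phase, and a barrier is counted from the separated molecules. In the calculation, from the hydrogen member to the tert-butyl member the barrier in electronic energy above the separated molecules at ωB97M-V/def2-TZVP//B3LYP-D3(BJ)/def2-SVP in the gas phase goes up by 3.2 kcal/mol, from 18.3 kcal/mol to 21.5 kcal/mol.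

The transition states come next, and charges are IAO charges and bond orders are Wiberg bond orders in the IAO basis, at B3LYP-D3(BJ)/def2-SVP. The bond to ask about is C2-C3, which reaches the carbon bearing the varied group, and then its partner C11-C10 at the methylene end. At the transition state of the tert-butyl member, C11-C10 and C2-C3 are about equally far along. For the other member, C2-C3 and C11-C10 are about equally far along at the transition state of the hydrogen member. As for the place of the saddle point on the path, the transition state is central in both members. Set side by side, the two members are about the same in the share of its change in bond order that C11-C10 has made, the share of its change in bond order that C2-C3 has made, the charge on C11, the charge on C2 and the charge on C10, all at the transition state.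

That comparison leaves one reacting carbon still to examine: C3, the atom that carries the varied group. On this atom, the charge on C3 at the transition state of the tert-butyl member, -0.11 e, is more positive than that at the transition state of the hydrogen member, -0.27 e.

The remaining question concerns the far end of the path, the bridged products. For these, the reaction energy in electronic energy between the separate, relaxed molecules of the two sides at ωB97M-V/def2-TZVP//B3LYP-D3(BJ)/def2-SVP in the gas phase for the hydrogen member, -21.1 kcal/mol, is lower than that for the tert-butyl member, -18.6 kcal/mol. A final look goes to the barriers on the geometry's own footing, where the barrier in electronic energy above the separated molecules at B3LYP-D3(BJ)/def2-SVP in the gas phase for the tert-butyl member, 17.2 kcal/mol, is higher than that for the hydrogen member, 14.9 kcal/mol.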